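Which bonds change in `C[C:3]#[N+:2][N-:6]/[CH:4]=[C:1](/F)[CH3:5]>>C/[CH:3]=[N:2]/[N:6]=[CH:4]\[C:1](F)=[CH2:5]`, and how far does this step go with its class?

H5-C3 has to be made and H5-C5 has to be broken. The step drawn here, read from left to right, is a [1,6] shift of hydrogen from a methyl group, cis to the dipole on the far carbon of the vinyl group, to the nitrile carbon of an N-vinyl nitrile imine, giving an azine. This shift is one of two rival steps of this nitrile imine, and this calculation does not show it to beat the other, ring closure to a 4H-pyrazole.

On the left stands the nitrile imine `C[C:3]#[N+:2][N-:6]/[CH:4]=[C:1](\[CH3:5])F`. C3 carries a methyl group and is drawn triple to N2, which bears the positive formal charge; N6 bears the negative formal charge and is joined to C4. C4 carries one hydrogen and is drawn double to C1, and C1 carries fluorine and the methyl carbon C5. On the right stands the azine `[CH2:5]=[C:1](F)/[CH:4]=[N:6]\[N:2]=[CH:3]\C`, uncharged as drawn. C3 there holds the former H5, its methyl group and N2, with N2-C3 drawn double. C4-N6 rises to a double bond and C1-C4 drops to a single bond. C5-C1 rises to a double bond, and C5 becomes a methylene end beside the fluorine on C1.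

Both levels are run on one set of geometries, from B3LYP-D3(BJ)/def2-SVP; all energies are electronic energies in the gas phase; reaction energies are differences between the reactant and the product, each at its lowest located minimum. From M06-2X/def2-TZVP to ωB97M-V/def2-TZVP this step's reaction energy goes from -21.3 kcal/mol to -24.8 kcal/mol: a shift of -3.5 kcal/mol. Within the class, over 99 counted steps, the median shift is -3.7 kcal/mol, with eight of ten between -5.1 kcal/mol and -2.9 kcal/mol; this step is among those counted and lies inside that span. With a further step of this class in hand, the class's rule gives that step's reaction energy at ωB97M-V/def2-TZVP as the one at M06-2X/def2-TZVP less 3.7 kcal/mol, give or take 1.4 kcal/mol (how far that span reaches from its median); the margin tells how well the one level can stand in for the other in this class, not how accurate either is. Worked on this step, -21.3 kcal/mol less 3.7 kcal/mol makes -25.0 kcal/mol, where ωB97M-V/def2-TZVP gives -24.8 kcal/mol, a gap of 0.2 kcal/mol, inside the margin; the rule aside, 3.5 kcal/mol separates the value at M06-2X/def2-TZVP from the value at ωB97M-V/def2-TZVP.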